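I start with what the forecaster had in front of it. It could see the structures, the bonds that change, the level, the medium and the question. It could see no number from the calculation: no energy, no distance, no bond order. I begin at the same place, with the drawing. Here is the step: `Fc1ccccc1/[N:8]=[CH:3]/[C:1]1=[C:5]([CH3:2])CCC1>>Fc1ccccc1[NH:8]/[CH:3]=[C:1]1/CCC[C:5]1=[CH2:2]`

I read the left side. H2 sits on C2, a methyl carbon. C2 is attached to C5. C5 is doubly bonded to C1, and both belong to a five-membered ring. C1 carries C3, the imine carbon. C3 is doubly bonded to N8, and N8 carries the fluorophenyl ring. So the chain runs C2, C5, C1, C3, N8.

Now the right side. The former H2 sits on N8. H2-N8 forms and H2-C2 breaks. C2-C5 rises to a double bond, and C2 becomes a methylene end on the ring. C1-C3 rises to a double bond. C5-C1 drops to a single bond. C3-N8 drops to a single bond. I commit to that reading.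

As drawn, from left to right, this step is a [1,5] sigmatropic shift of hydrogen from a methyl group, cis to the imine carbon and facing the lone pair of nitrogen, to the nitrogen of a 1-azadiene, giving a dienamine.

Next I follow the forecaster's reasoning, and I keep it short. The forecaster reasoned that the hydrogen would cross the chain in a single event. It reasoned that there would be no charge separation to stabilize. The forecaster argued that bending a methyl hydrogen over the pi framework would cost energy. The forecaster thought that nitrogen would lower the barrier somewhat, since it should accept the migrating hydrogen better than carbon. The forecaster assumed that the aryl group on nitrogen would add some conjugative stabilization. The forecaster mistakenly judged that the ring would lock the chain in the required arrangement and remove a conformational penalty; in fact the C1-C3 single bond lies outside the ring and can still rotate. From all this it concluded on one figure for the barrier.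

The hydrogen should stand roughly midway at the transition state. The forecaster reasoned that a bond from nitrogen to hydrogen was intrinsically shorter than one from carbon to hydrogen. The forming bond should therefore be the shorter of the two. The forecaster expected a reaction close to thermoneutral and a central transition state.

I leave the forecast there and turn to the calculation. The level is M06-2X/def2-TZVP//B3LYP-D3(BJ)/def2-SVP in the gas phase, the energies are given in electronic energy and a barrier is counted from the minimum at the reactant end of the path, unless something else is named.

Now the climb. The calculation gives a barrier that comes to 28.5 kcal/mol in electronic energy above the minimum at the reactant end of the path at M06-2X/def2-TZVP//B3LYP-D3(BJ)/def2-SVP in the gas phase. The blind forecast of 33.0 kcal/mol for the barrier in electronic energy above the minimum at the reactant end of the path at M06-2X/def2-TZVP//B3LYP-D3(BJ)/def2-SVP in the gas phase was 4.5 kcal/mol too high.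

I take the balance of the step next. The two ends of the path are separated by a reaction energy of 1.1 kcal/mol in electronic energy between the minima at the two ends of the path at M06-2X/def2-TZVP//B3LYP-D3(BJ)/def2-SVP in the gas phase.

Now I look at the saddle point itself. The optimised structure carries a single imaginary frequency of 1843i cm-1. Of the stretching of the two forming and breaking bonds in the imaginary mode, H2-N8 makes up 53%. Along the path the bonds change in one stage.

I go to the bond that breaks. On the left of the drawing it has H2-C2 measuring 1.10 Å at the reactant end of the path. The saddle point has H2-C2 measuring 1.40 Å at the transition state. The forecast of 1.40 Å for H2-C2 was exactly right, which counts as a hit.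

I go to the bond that forms. The right of the drawing has H2-N8 measuring 1.01 Å at the product end of the path. The saddle point has H2-N8 measuring 1.34 Å at the transition state. The forecast of 1.30 Å for H2-N8 was 0.04 Å too short, which counts as a hit.

One question remains for me: how far have the bonds come? Bond orders are Wiberg bond orders in the IAO basis and charges are IAO charges, at B3LYP-D3(BJ)/def2-SVP. The two bonds to hydrogen show a bond order of 0.43 for H2-N8 at the transition state and a bond order of 0.44 for H2-C2. In the carbon frame I read a bond order of 1.35 for C2-C5 and a bond order of 1.37 for C1-C3. The two bonds drawn double on the left carry a bond order of 1.38 for C5-C1 and a bond order of 1.45 for C3-N8. H2-N8 has covered 49% of the way to its product bond order. H2-C2 has covered 53% of the way to its product bond order. On average the two forming and breaking bonds stand at 51% of their change in bond order. The blind forecast that the transition state would be central holds: the saddle point is central.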